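`N[C:9](=O)[NH:7][CH:4]=[O:5]`

An amino group and a carbonyl oxygen sit on C9, one hydrogen sits on N7 and one on C4 in formylurea, the reactant of `N[C:9](=O)[NH:7][CH:4]=[O:5]>>[H]/[N:7]=[CH:4]/[O:5][C:9](N)=O`. A carbon-oxygen bond forms, a carbon-nitrogen bond breaks, a carbon-nitrogen single bond becomes a double bond and a carbon-oxygen double bond becomes a single bond: this pattern the step shares with the other members of its class, steps that start from one molecule, all from two public data sets, all recomputed alike. The sorting looks at the changing bonds and at which of them share an atom, at nothing beyond in the molecule; the members hold up to 10 non-hydrogen atoms. The reactant is an open chain in which N7 links two carbonyl carbons: C9 of the urea unit and C4 of the formyl group, whose oxygen is O5. Along this chain O5 lies three bonds from C9, with N7 and C4 between them. The carbamoyl group, C9 with its amino group and its carbonyl oxygen, is the unit that changes partners. C9-O5 forms and C9-N7 breaks: the carbamoyl group passes from N7 to O5. In the same step N7-C4 rises to a double bond and C4-O5 drops to a single bond. At the saddle point the reacting atoms C9, N7, C4 and O5 form a ring of four atoms. The product is a carbamate: O5 now bridges C4 and C9, and C4 and N7 make up an imine unit whose nitrogen bears one hydrogen. Electronic energies in the gas phase, barriers from the minimum at the reactant end of the path; both levels on geometries from B3LYP-D3(BJ)/def2-SVP. This step's barrier is 55.1 kcal/mol at M06-2X/def2-TZVP and 52.9 kcal/mol at ωB97M-V/def2-TZVP: it moves by -2.2 kcal/mol. The 122 steps of its class computed alike show -2.3 kcal/mol in the median for that change, eight of ten between -3.6 kcal/mol and -1.6 kcal/mol: this step lies inside that span. To estimate the barrier at ωB97M-V/def2-TZVP of a next step computed alike, take its barrier at M06-2X/def2-TZVP, add the median of the class and keep 1.3 kcal/mol as allowance; eight of ten or more of the counted steps lay inside. If nothing is added, this step's barrier at M06-2X/def2-TZVP is 2.2 kcal/mol off the one at ωB97M-V/def2-TZVP; the class's median added gives a sum of 52.8 kcal/mol, 0.1 kcal/mol away: within the allowance. This step is one of the 122 steps counted.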